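The bonds at stake stand in the reaction as drawn, `COC(=O)[C:2]1=[C:9](c2ccc(C#N)cc2)[C@H:5]2O[C@@H:3]1[CH:6]=[CH:4]2>>COC(=O)[C:2]#[C:9]c1ccc(C#N)cc1.o1[cH:5][cH:4][cH:6][cH:3]1`: C5-C9 and C3-C2 are the two that have to break, and no bond has to be made between atoms that are unbonded in the reactant. As drawn, from left to right, this step is a retro-Diels-Alder loss of an alkyne from a 7-oxanorbornadiene to a furan.

The reactant `COC(=O)[C:2]1=[C:9](c2ccc(C#N)cc2)[C@@H:5]2[CH:4]=[CH:6][C@H:3]1O2` is a bicycle with C3 and C5 as its two bridgehead atoms. Three bridges join these atoms: a single oxygen atom, the two-carbon unit of C6 and C4, and the two-carbon unit of C2 and C9. Both two-carbon units are drawn with a double bond. C3, C4, C5 and C6 each carry one hydrogen. C2 bears a methyl ester group, attached through its carbonyl carbon, and C9 bears a phenyl ring with a cyano group para to the point of attachment. The carbons C2, C9, C5, C4, C6 and C3 make up a six-membered ring, and the oxygen atom spans that ring between C3 and C5. This closes two five-membered rings, one through C2 and C9, the other through C4 and C6.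

C5-C9 breaks at one bridgehead and C3-C2 breaks at the other, and the unit of C2 and C9 leaves the bicycle. In the ring through C4 and C6, C5-C4 rises to a double bond, C6-C3 rises to a double bond and C4-C6 drops to a single bond, which gives the furan `[cH:6]1[cH:4][cH:5]o[cH:3]1`, with the oxygen atom now bonded to C3 and C5 within a single ring. C2-C9 rises to a triple bond in the alkyne `COC(=O)C#Cc1ccc(C#N)cc1`, whose two ends bear the ester group and the cyano-substituted phenyl ring.

Geometries from B3LYP-D3(BJ)/def2-SVP; on them electronic energies in the gas phase, barriers from the reactant at its lowest located minimum. 33.3 kcal/mol at B3LYP/def2-SVP, 35.0 kcal/mol at B3LYP-D3(BJ)/def2-SVP: this step's barrier moves by +1.7 kcal/mol between the two. In its class, 153 steps computed alike, the same change comes to -0.1 kcal/mol in the median and to between -0.5 kcal/mol and +0.7 kcal/mol in eight of ten: this step lies over the upper end of that span. The class's median move, -0.1 kcal/mol, is small: what counts on a next step of this class computed alike is the allowance: the barrier at B3LYP/def2-SVP with the median added came within 0.8 kcal/mol of the barrier at B3LYP-D3(BJ)/def2-SVP in eight of ten or more of these steps. For this step the sum is 33.2 kcal/mol and the barrier at B3LYP-D3(BJ)/def2-SVP 35.0 kcal/mol: 1.8 kcal/mol apart, outside the allowance.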